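`Fc1ccc(C(c2ccc(F)cc2)[S@H+:5][SiH2-:3])cc1>>Fc1ccc(C(c2ccc(F)cc2)[S:5][SiH3:3])cc1`

`CCC(CC)[S@@H+:5][SiH2-:3]>>CCC(CC)[S:5][SiH3:3]`

Read from left to right, both reactions drawn here are of one class: each is a shift of a hydrogen from sulfur to silicon in the Lewis adduct of a silylene with a single thiol molecule, the second half of the insertion into the S-H bond, computed in the gas phase.

The single change between the two structures lies in what hangs on the carbon bonded to sulfur: the 4-fluorophenyl member has two 4-fluorophenyl rings there, the ethyl member two ethyl groups. Each of these rings is a benzene ring with one fluorine on the carbon opposite its point of attachment. In both members that carbon also bears one hydrogen and is bonded to S5. S5 in turn holds H5 and Si3, and Si3 carries two hydrogens of its own besides. As drawn, each reactant has a formal positive charge on S5 and a formal negative charge on Si3, and the molecule as a whole is neutral. Si3-H5 forms and S5-H5 breaks, in the same step. S5 and Si3 are joined by a drawn single bond on both sides of each arrow. The carbon that bears the changed groups is next to S5 and is itself no reacting atom; the changed groups are bonded to this carbon and begin two bonds away from S5. Each product is a neutral sulfide: S5 holds that carbon and Si3, and Si3 holds three hydrogens, the former H5 among them. The carbon and its groups are drawn alike in reactant and product.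

Both media use one set of geometries, optimised in the gas phase; the numbers compared are electronic energies at B3LYP-D3(BJ)/def2-SVP; the zero of both barriers is the reactant at its lowest located minimum; two barriers that lie 1.0 kcal/mol or less apart count as too close to call.

For the 4-fluorophenyl member the barrier in the gas phase is 14.6 kcal/mol, for the ethyl member it is 16.3 kcal/mol: the two lie 1.7 kcal/mol apart, and the 4-fluorophenyl member has the lower barrier.

In a conductor-like polarizable continuum model of toluene one finds a barrier of 16.8 kcal/mol for the 4-fluorophenyl member and of 18.6 kcal/mol for the ethyl member; the 4-fluorophenyl member's is the lower by 1.8 kcal/mol.

Between the gas phase and the conductor-like model of toluene the two barriers move by +2.2 kcal/mol (the 4-fluorophenyl member) and +2.3 kcal/mol (the ethyl member); with its sign, as the ethyl member's barrier less the 4-fluorophenyl member's, the gap reads +1.7 kcal/mol and then +1.8 kcal/mol: a move of 0.1 kcal/mol.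

With 123 pairs of 117 reactions of this class counted, 2.1 kcal/mol is the median size of a barrier's move and 0.2 kcal/mol that of a gap's; eight of ten gaps move by 0.4 kcal/mol or less; 50 of the pairs have a gap that is called in the gas phase: in the conductor-like model of toluene the order is kept in 43 of these, turned round in none and too close to call in 7; this pair is one of those counted.

As for a further pair of this class, take the gap in the gas phase as the estimate of the gap in the conductor-like model of toluene, usually to within 0.4 kcal/mol; a barrier by itself moves by 2.1 kcal/mol in the median, at least twice as far as a gap (0.2 kcal/mol); how true the continuum model is lies outside these numbers.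

For this pair the gap's move is 0.1 kcal/mol: within the 0.4 kcal/mol that covers eight cases of ten; the 4-fluorophenyl member has the lower barrier in the gas phase and in the conductor-like model of toluene alike: the order holds.

How often such an estimate holds was counted on some computed cases of the class; for further cases it may hold less often.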